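A: Begin with what the forecaster could see. It had the drawn structures, the list of bonds that change, the boat shape of the six-atom ring at the saddle point, the level and the medium. It had no energy, no length and no bond order from the calculation.

B: And the molecule?

A: The reactant is `Clc1ccc([C:3]([CH2:5][CH2:7][CH:8]=[CH2:1])=[CH2:2])cc1`. A chlorophenyl ring stands on C3. C3 carries a double bond to the methylene C2 and a single bond to C5. The chain goes on from C5 through C7 and C8 to the terminal methylene C1.

B: What must happen, read off the drawing alone?

A: C1-C2 forms. C7-C5 breaks. C8-C7 and C5-C3 each rise to a double bond. C1-C8 and C3-C2 each drop to a single bond. The product is `Clc1ccc([C:3](=[CH2:5])[CH2:2][CH2:1][CH:8]=[CH2:7])cc1`. Strip the labels and both sides are the same compound, `C=CCCC(=C)c1ccc(Cl)cc1`.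

B: How did the forecaster go from there to the place of the transition state?

A: The forecaster reasoned that identical ends leave no enthalpy change. It expected the saddle point to lie midway for that reason, and it expected the two partial bonds to be almost equal in length.

B: And the size of those lengths?

A: The forecaster argued that an aryl group on the middle carbon of one allyl fragment should support radical character there. It mistakenly expected this to stretch both partial bonds, whereas radical character on a middle carbon tends to shorten them. The same guess was made for C1-C2 and for C7-C5.

B: The barrier?

A: The forecaster thought that the boat, with its two allyl fragments eclipsed, should cost clearly more than a chair. It expected the aryl group to take some of that back, and it expected the remote chlorine to count for next to nothing. Its barrier was the parent boat value that it assumed, lessened by the aryl effect.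

B: Then to the calculation. What kind of saddle point is it?

A: The optimised structure has a single imaginary frequency of 510i cm-1, and the path has a single stage.

B: How does that mode divide between the two bonds?

A: In the vibration, of the stretching of the two forming and breaking bonds in the imaginary mode, C1-C2 makes up 49%, and of the stretching of the two forming and breaking bonds in the imaginary mode, C7-C5 makes up 51%.

B: Take the new bond. How long is it at the top?

A: The geometry shows a C1-C2 distance of 2.16 Å at the transition state. For this length, the forecast of 2.18 Å for C1-C2 came out 0.02 Å too long, which counts as a hit.

B: Where does that distance end up?

A: The path closes with a C1-C2 distance of 1.54 Å at the product end of the path.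

B: Now the bond that is given up.

A: It starts from a C7-C5 distance of 1.55 Å at the reactant end of the path, and the saddle point has a C7-C5 distance of 2.17 Å at the transition state. The forecast of 2.18 Å for C7-C5 came out 0.01 Å too long, which counts as a hit.

B: Lengths are one measure. What do the bond orders say?

A: A convention is needed here: bond orders are Wiberg bond orders in the IAO basis and charges are IAO charges, at B3LYP-D3(BJ)/def2-SVP. The two partial bonds appear as C1-C2 with a bond order of 0.44 at the transition state and C7-C5 with a bond order of 0.43.

B: And the four bonds of the allyl fragments?

A: On the unsubstituted side stand C8-C7 with a bond order of 1.46 and C1-C8 with a bond order of 1.45. On the side with the aryl group stand C5-C3 with a bond order of 1.41 and C3-C2 with a bond order of 1.40.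

B: Does charge move onto the ends that join?

A: At the start the analysis has C1 with a charge of -0.29 e at the reactant end of the path and C2 with a charge of -0.30 e. At the top it has C1 with a charge of -0.26 e at the transition state and C2 with a charge of -0.26 e.

B: How far along are the two bonds, taken as progress?

A: C1-C2 stands at 44% of its change in bond order, and C7-C5 stands at 56% of its change in bond order. On average the two forming and breaking bonds stand at 50% of their change in bond order. As to where the saddle point lies, the blind forecast that the transition state would be central holds: this is a central transition state.

B: That leaves the energies. Under what convention?

A: This one: unless something else is named, an energy here is an enthalpy at PBE0-D3(BJ)/def2-TZVP on geometries from B3LYP-D3(BJ)/def2-SVP in the gas phase, and a barrier is counted from the reactant at its lowest located minimum. Between the two sides there is a reaction energy in enthalpy between the separate, relaxed molecules of the two sides at PBE0-D3(BJ)/def2-TZVP//B3LYP-D3(BJ)/def2-SVP in the gas phase that comes to 0.0 kcal/mol.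

B: And the height of the boat saddle point?

A: The climb is a barrier in enthalpy above the reactant at its lowest located minimum at PBE0-D3(BJ)/def2-TZVP//B3LYP-D3(BJ)/def2-SVP in the gas phase that comes to 37.8 kcal/mol. Against that number, the blind forecast of 40.0 kcal/mol for the barrier in enthalpy above the reactant at its lowest located minimum at PBE0-D3(BJ)/def2-TZVP//B3LYP-D3(BJ)/def2-SVP in the gas phase came out 2.2 kcal/mol too high.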